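The forecaster saw the reaction as drawn, `COC(=O)[N:9]=[N+:2]=[N-:3].Fc1cc(F)cc([C:8]#[CH:6])c1>>COC(=O)[n:9]1[n:2][n:3][c:8](-c2cc(F)cc(F)c2)[cH:6]1`, and it was told which bonds change, at which level the work would be done and in what medium. It saw no energy, no length, no charge and no orbital.

As drawn, from left to right, this step is a 1,3-dipolar cycloaddition of an azide to an alkyne.

Partner A is `COC(=O)[N:9]=[N+:2]=[N-:3]`, which bears N2, N3 and N9, and partner B is `[CH:6]#[C:8]c1cc(F)cc(F)c1`, which bears C6 and C8.

Read the drawing as any synthetic chemist would. On the left stand two separate molecules. The azide chain runs N9, N2, N3, and N9 carries the ester group through its carbonyl carbon. The alkyne has a hydrogen on C6, and C8 carries a phenyl ring with two fluorines, both meta to the alkyne. On the right, two new bonds have closed the chain onto the alkyne: N9-C6 and N3-C8. The product holds a five-membered ring of three nitrogens and two carbons. The ester group stays on N9, the aryl ring stays on C8 and the hydrogen stays on C6.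

The forecaster reasoned that the ester group on N9 would pull electron density out of the azide. It expected the difluorophenyl ring on C8 to withdraw electrons too. The forecaster judged that neither partner would be strongly nucleophilic. It expected a slow addition, with a barrier that should be counted from the complex of the two partners. It guessed that the aryl group on C8 would hold back N3-C8. It expected N3-C8 to be the longer of the two forming bonds at the transition state, with N9-C6 the shorter. The forecaster reasoned that a strongly exergonic ring closure should reach its transition state early.

Now to the optimised structure at the top of the path, which has a single imaginary frequency of 362i cm-1. In that mode, N9-C6 makes up 33% of the stretching of the two forming bonds in the imaginary mode, and N3-C8 makes up 67% of the stretching of the two forming bonds in the imaginary mode. As for the course of the path, the path runs in one stage.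

Start with the bond to the terminal alkyne carbon, where the saddle point has an N9-C6 distance of 2.15 Å at the transition state. The forecast of 2.15 Å for N9-C6 turned out exactly right, which counts as a hit. The bond to the aryl-bearing carbon comes next, with an N3-C8 distance of 2.24 Å. The forecast of 2.28 Å for N3-C8 turned out 0.04 Å too long, which counts as a hit. For scale, the finished ring has an N9-C6 distance of 1.37 Å at the product end of the path and an N3-C8 distance of 1.38 Å.

How far along is the step at the saddle point? Charges are IAO charges and bond orders are Wiberg bond orders in the IAO basis, at B3LYP-D3(BJ)/def2-SVP. The two new links show a bond order of 0.28 for N9-C6 at the transition state and a bond order of 0.27 for N3-C8. Within the two partners, the same structure has a bond order of 2.19 for N2-N3 and a bond order of 2.49 for C6-C8. N9-C6 stands at 23% of its change in bond order, and N3-C8 stands at 22% of its change in bond order. On average the two forming bonds stand at 22% of their change in bond order. The blind forecast that the transition state would be early holds: this is an early transition state. At the transition state, N9-C6 and N3-C8 are about equally far along, and along the path N9-C6 and N3-C8 change together.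

Then the electrons. Taken on its own, partner A has the HOMO of partner A at -8.1 eV at B3LYP-D3(BJ)/def2-SVP and the LUMO of partner A at -1.5 eV at B3LYP-D3(BJ)/def2-SVP. Partner B, also on its own, has the HOMO of partner B at -7.0 eV at B3LYP-D3(BJ)/def2-SVP and the LUMO of partner B at -1.5 eV at B3LYP-D3(BJ)/def2-SVP. The gap from the HOMO of partner A to the LUMO of partner B at B3LYP-D3(BJ)/def2-SVP, 6.5 eV, is larger than the gap from the HOMO of partner B to the LUMO of partner A at B3LYP-D3(BJ)/def2-SVP, 5.5 eV. Once the two meet, partner A has taken up 0.03 e of charge at the transition state, and partner B has given up 0.03 e of charge at the transition state. Atom by atom, N9 carries a charge of -0.30 e on N9 at the reactant end of the path, then a charge of -0.21 e on N9 at the transition state. Its partner atom C6 carries a charge of -0.21 e on C6 at the reactant end of the path, then a charge of -0.15 e on C6 at the transition state. At the other new bond, N3 carries a charge of -0.11 e on N3 at the reactant end of the path, then a charge of -0.11 e on N3 at the transition state. Across from it, C8 carries a charge of -0.03 e on C8 at the reactant end of the path, then a charge of -0.05 e on C8 at the transition state.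

What remains is the energy. The level is ωB97M-V/def2-TZVP//B3LYP-D3(BJ)/def2-SVP in the gas phase, the energies are given in free energy (harmonic, 1 M) and a barrier is counted from the complex of the two partners, unless something else is named. Bending the two partners into shape costs energy, and the electronic distortion energy of partner B at B3LYP-D3(BJ)/def2-SVP in the gas phase, 8.4 kcal/mol, is smaller than that of partner A, 19.4 kcal/mol. The bent partners then meet with an electronic interaction energy of -12.9 kcal/mol between the two distorted partners at the transition state at B3LYP-D3(BJ)/def2-SVP in the gas phase. The 19.4 kcal/mol of electronic energy to distort partner A, the 8.4 kcal/mol of electronic energy to distort partner B and the electronic interaction energy of -12.9 kcal/mol between them add up to the barrier of 14.9 kcal/mol in electronic energy above the separated molecules at B3LYP-D3(BJ)/def2-SVP in the gas phase. From one end of the path to the other, the ring closure comes with a reaction energy of -54.6 kcal/mol in free energy (harmonic, 1 M) between the minima at the two ends of the path at ωB97M-V/def2-TZVP//B3LYP-D3(BJ)/def2-SVP in the gas phase. The last figure is the one for the climb itself, a barrier that comes to 27.7 kcal/mol in free energy (harmonic, 1 M) above the complex of the two partners at ωB97M-V/def2-TZVP//B3LYP-D3(BJ)/def2-SVP in the gas phase. The blind forecast of 25.0 kcal/mol for the barrier in free energy (harmonic, 1 M) above the complex of the two partners at ωB97M-V/def2-TZVP//B3LYP-D3(BJ)/def2-SVP in the gas phase turned out 2.7 kcal/mol too low.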